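Let us put on the board what the forecaster could see, and what not. It had the two drawn structures, `N#[C:3][CH2:8]/[C:7](O)=[N:1]/O` and `N#[C:3][N:1](O)[C:7](O)=[CH2:8]`, the list of bonds that change, and the question. It had no energy, no length and no bond order from any calculation.

The drawings themselves are quick to read. The cyano carbon C3 sits on the methylene carbon C8 in the reactant and on the nitrogen N1 in the product. C8-C3 breaks, and N1-C3 forms. Between the two termini stands C7, which keeps its hydroxyl group, and N1 keeps its own hydroxyl group too. C7-N1 drops to a single bond, and C8-C7 rises to a double bond. The reacting atoms C3, C8, C7 and N1 make a ring of four atoms at the transition state.

Now the reasoning from the structures alone. The forecaster reasoned that the cyano carbon could bridge both termini while its triple bond stays intact. It reasoned that the migrating group could carry negative charge while the skeleton carries positive charge. A positive C7 should, in the forecaster's view, be supported by its hydroxyl group and by the hydroxyl-bearing N1. That help was expected to pull the barrier down, but the forecaster thought that poor overlap in the four-centre bridge would still cost energy. For the geometry, the forecaster pictured C3 placed roughly evenly between C8 and N1, and it expected both partial bonds to be stretched and alike. The forecaster judged the overall energy change to be small, so the saddle point should lie at the middle of the path.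

We turn to the optimised saddle point, and we take the new bond to begin with. The calculation finds N1-C3 at 1.48 Å at the transition state; the forecast of 2.05 Å for N1-C3 is 0.57 Å longer than the calculated value. For reference, the same contact ends as N1-C3 at 1.34 Å at the product end of the path. The bond being given up starts as C8-C3 at 1.46 Å at the reactant end of the path, and at the saddle point we have C8-C3 at 1.92 Å at the transition state. On this length, the forecast of 2.10 Å for C8-C3 is 0.18 Å longer than the calculated value.

How far along are the bonds in electronic terms? A word on definitions: by bond order is meant the Wiberg bond order in the IAO basis, by charge the IAO charge, at B3LYP-D3(BJ)/def2-SVP. Then N1-C3 stands at 73% of its change in bond order at the transition state, and C8-C3 stands at 52% of its change in bond order. On average the two forming and breaking bonds stand at 63% of their change in bond order. Where the saddle point lies on the path: the blind forecast that the transition state would be central does not hold: the saddle point is late.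

What remains on the board is the height. Our convention: energies are given in electronic energy at ωB97M-V/def2-TZVP//B3LYP-D3(BJ)/def2-SVP in the gas phase, unless something else is named, and a barrier is counted from the minimum at the reactant end of the path. The two ends of the path are separated by a 31.7 kcal/mol reaction energy in electronic energy between the minima at the two ends of the path at ωB97M-V/def2-TZVP//B3LYP-D3(BJ)/def2-SVP in the gas phase. At this level, the overall energy change is larger than the forecaster expected. The climb to the four-membered saddle point comes out as a barrier of 77.4 kcal/mol in electronic energy above the minimum at the reactant end of the path at ωB97M-V/def2-TZVP//B3LYP-D3(BJ)/def2-SVP in the gas phase. The blind forecast of 38.0 kcal/mol for the barrier in electronic energy above the minimum at the reactant end of the path at ωB97M-V/def2-TZVP//B3LYP-D3(BJ)/def2-SVP in the gas phase lies 39.4 kcal/mol under the calculated value.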